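`CC(=O)N(C)[C:6]1=[CH:7][CH:8]=[CH:9][C@H:1]1[SiH:5](C)C`

The bonds to be made and broken, Si5-C9 and Si5-C1, carry their atom labels in the reaction as drawn: `CC(=O)N(C)[C:6]1=[CH:7][CH:8]=[CH:9][C@H:1]1[SiH:5](C)C>>CC(=O)N(C)[C:6]1=[CH:1][C@H:9]([SiH:5](C)C)[CH:8]=[CH:7]1`. The step drawn here, read from left to right, is a [1,5]-sigmatropic shift of a silyl group around a cyclopentadiene ring.

The reactant `CC(=O)N(C)[C:6]1=[CH:7][CH:8]=[CH:9][C@H:1]1[SiH:5](C)C` is a cyclopentadiene, a ring of five carbon atoms with two double bonds and one saturated carbon. That saturated carbon is C1. It bears one hydrogen and the silyl group, and it is a stereocentre as drawn. The silicon, Si5, carries two methyl groups and one hydrogen of its own. C1 has two ring neighbours, C6 and C9. C6 carries the amide group through nitrogen, and that nitrogen also bears a methyl group and an acetyl group. C7, C8 and C9 each carry one hydrogen and nothing else outside the ring.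

Si5-C1 breaks and Si5-C9 forms, so the silyl group passes from C1 to the neighbouring C9 with its two methyl groups and its hydrogen unchanged. In the same step C9-C8 drops to a single bond, C7-C6 drops to a single bond, C1-C6 rises to a double bond and C8-C7 rises to a double bond. The hydrogen on C1 stays on C1, the hydrogen on C9 stays on C9, and the amide group stays on C6.

The product `CC(=O)N(C)[C:6]1=[CH:1][C@H:9]([SiH:5](C)C)[CH:8]=[CH:7]1` has C9 as its saturated ring carbon and stereocentre, bearing one hydrogen and the silyl group, while C1 is now a doubly bonded ring carbon bearing one hydrogen. C6 has the saturated carbon as a direct neighbour in the reactant; in the product, C1 lies between them.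

On geometries from B3LYP-D3(BJ)/def2-SVP throughout: electronic energies in the gas phase, with barriers from the reactant at its lowest located minimum. The barrier of this step: 15.7 kcal/mol at B3LYP-D3(BJ)/def2-SVP; 14.2 kcal/mol at ωB97M-V/def2-TZVP; the move, -1.5 kcal/mol. The 212 steps of its class computed alike show -1.7 kcal/mol in the median for that change, eight of ten between -2.6 kcal/mol and -1.3 kcal/mol: this step lies inside that span. What to allow for on a next step of this class computed alike: 0.9 kcal/mol around the barrier at B3LYP-D3(BJ)/def2-SVP with the class's median added, as in eight of ten or more of these steps. Tried on this step: 14.0 kcal/mol expected, 14.2 kcal/mol found at ωB97M-V/def2-TZVP: off by 0.2 kcal/mol, inside the allowance.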